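`CCC[C@H:8]([CH3:7])[O:9][C:6](C)=[O:2]`

Six atoms make the ring in which the bonds change at the saddle point: going round, C7, C8, O9, C6, O2, H7 and back to C7. The step as drawn is `CCC[C@H:8]([CH3:7])[O:9][C:6](C)=[O:2]>>CCC[CH:8]=[CH2:7].C[C:6](=[O:9])[OH:2]`.

Start on the left, with `CCC[C@H:8]([CH3:7])[O:9][C:6](C)=[O:2]`, the acetate ester of a secondary alcohol. C8 carries four different things: a hydrogen, the propyl chain, the methyl carbon C7 and the ester oxygen O9, so it is a stereocentre as drawn. C6 is the carbonyl carbon, with its own methyl group, a single bond to O9 and a double bond to O2. H7 is one of the three hydrogens on C7.

The right side holds `[CH2:7]=[CH:8]CCC`, an alkene, and `C[C:6](=[O:9])[OH:2]`, acetic acid. Matching the atoms across the arrow gives the list of changes. H7-O2 forms. H7-C7 breaks. C8-O9 breaks. C7-C8 rises to a double bond. O9-C6 rises to a double bond. C6-O2 drops to a single bond. So one bond forms, two break and three change order.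

The two oxygens swap jobs: O2 starts as the carbonyl oxygen and ends as the hydroxyl oxygen carrying the former H7, while O9 starts as the ester oxygen on C8 and ends as the new carbonyl oxygen. Pushing arrows round the ring, each pair shifts one position along: a lone pair of O2 goes to H7, the pair of H7-C7 goes into C7-C8, the pair of C8-O9 goes into O9-C6, and one pair of C6-O2 goes back onto O2. This is bookkeeping on the drawing and says nothing about timing. The carbon of the propyl chain next to C8 also carries hydrogens, yet the drawn step takes H7 from C7, and the double bond of the product stands at the chain end. C8 ends with its hydrogen, the propyl chain and the double bond to C7, and the stereocentre is gone.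

Energies are electronic, at B3LYP-D3(BJ)/def2-SVP; the barrier is counted from the minimum at the reactant end of the path; each number in a solvent rests on single points at the gas-phase geometries and is set against the gas phase; 0.5 kcal/mol or less counts as about the same. The calculation gives the step a barrier of 43.4 kcal/mol in the gas phase. In acetonitrile the conductor-like model lowers the barrier by 0.6 kcal/mol and SMD lowers it by 0.5 kcal/mol: the second counts as about the same as in the gas phase. In toluene the conductor-like model lowers the barrier by 0.4 kcal/mol and SMD lowers it by 0.3 kcal/mol: both count as about the same as in the gas phase. In the conductor-like model the barrier comes out about the same in acetonitrile and in toluene: 0.2 kcal/mol apart. C6 stays bonded to both oxygens from one end of the step to the other. Charges are IAO charges. The named atoms are the carbonyl carbon C6, its two oxygens O2 and O9, the two alkene carbons C7 and C8, and the transferring hydrogen H7, and the bonds changing at them are H7-O2, H7-C7, C8-O9, C7-C8, O9-C6 and C6-O2. At the transition state the named atoms bear 0.36 e more charge, signs aside, than at the reactant end of the path. In every 100 steps computed alike whose named atoms bear over 0.10 e more charge, signs aside, at the transition state, acetonitrile in the conductor-like model lowers the barrier in 62, raises it in 17 and leaves it about the same in 21: this step belongs to the 62 with the lower barrier; in SMD acetonitrile leaves this step's barrier about the same.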